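`C[C@@:4]1([CH:5]=O)[CH:6]=[CH:7][CH:1]=[C:9]1CC#N`

C5-C9 has to be made and C5-C4 has to be broken in `C[C@@:4]1([CH:5]=O)[CH:6]=[CH:7][CH:1]=[C:9]1CC#N>>C[C:4]1=[CH:6][CH:7]=[CH:1][C@:9]1(CC#N)[CH:5]=O`. As drawn, from left to right, this step is a [1,5]-sigmatropic shift of an acyl group around a cyclopentadiene ring.

Reactant to start with. Its ring has five carbons, in the order C4, C6, C7, C1, C9 and back to C4. C4 is the saturated ring carbon: four single bonds, one each to C6, to C9, to a methyl group and to the formyl carbon C5. The formyl group is C5 with its hydrogen and its oxygen, and C5 is tied to the ring at C4 alone. The two ring double bonds lie between C6 and C7 and between C1 and C9. C6, C7 and C1 each carry one hydrogen. C9 carries none; its substituent is a cyanomethyl group, a methylene joined to a cyano group. Worth noting for later: C4 and C9 are direct neighbours in the ring, and those are the two atoms that C5 is bonded to on the two sides of the arrow.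

Now the changes, bond by bond. C5-C9 forms and C5-C4 breaks, and C5 keeps its hydrogen and its oxygen on both sides of the arrow. Around the ring, C4-C6 rises to a double bond, C1-C7 rises to a double bond, C9-C1 drops to a single bond and C7-C6 drops to a single bond. The methyl group stays on C4 and the cyanomethyl group stays on C9; as drawn, neither has a bond that changes.

New in the product: C9 is the saturated ring carbon, with four single bonds, and it bears both the cyanomethyl group and the formyl group. C4 bears the methyl group and has a double bond to C6, and the other ring double bond lies between C7 and C1. The stereocentre as drawn is C4 in the reactant and C9 in the product.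

Counted from the reactant at its lowest located minimum; in this class one molecule passes through the saddle point; all at B3LYP-D3(BJ)/def2-SVP, geometries and harmonic frequencies too, as an ideal gas at 298.15 K and 1 atm. From electronic to Gibbs free energy a barrier adds three changes: zero-point energy, thermal enthalpy, and entropy times minus the temperature. The barrier goes from 12.8 kcal/mol in electronic energy to 13.0 kcal/mol in free energy: by +0.2 kcal/mol. By itself the entropy term is +1.4 kcal/mol: on one molecule's way to the saddle point, translation and nearly all rotation stay as they were. Over 145 counted reactions of the class: a median of -0.6 kcal/mol, -1.4 kcal/mol to +0.1 kcal/mol for four in five; here it lies over that range. A margin of 0.8 kcal/mol around the electronic barrier less 0.6 kcal/mol took in at least four in five of these reactions: keep it for a further reaction. What the median correction gives here, 12.2 kcal/mol, misses the computed 13.0 kcal/mol by 0.8 kcal/mol: inside the margin; the margin is the longer of that range's two sides from the median, so a reaction beyond the end nearer the median can still lie inside it.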